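Let us put the step on the board: `S1[C@H](CC(N(C(=O)[CH:3]=[CH2:9])c2c1cccc2)=O)c1cccs1.F[C:7](F)F>>c1c([C@@H]2Sc3c(cccc3)N(C(=O)[CH:3][CH2:9][C:7](F)(F)F)C(=O)C2)scc1`. Let us look at C3 and C9. C9 is the methylene end of the alkene and carries two hydrogens. C3 carries one hydrogen and is bonded to a carbonyl carbon, and that carbonyl sits on a ring nitrogen that also bears a second carbonyl. The partner is the trifluoromethyl radical, with three fluorines on C7. The drawing shows an addition of a carbon radical to the unsubstituted end of an alkene that bears a carbonyl group. We need one new bond, C9-C7, and C9-C3 falls to a single bond. In the product, the unpaired electron sits on C3.

The forecaster reasoned that the step trades a weak pi bond for a strong carbon-carbon single bond, and that the trifluoromethyl radical is very reactive. The step should be strongly exothermic, and the transition state should come early. The forecaster judged the radical electrophilic and the alkene electron-poor. That mismatch should raise the barrier slightly, but the large driving force should outweigh it. Tightening toward the transition state should cost a little entropy, so the free energy barrier should sit slightly above the electronic one. The forecaster expected the forming bond to stay long.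

How long are the two bonds at the saddle point? The optimised structure has C9-C7 at 2.45 Å at the saddle and C9-C3 at 1.34 Å at the saddle point. For comparison we have a C9-C3 length of 1.33 Å at the path's reactant end. We also write down C9-C7 at 1.51 Å at the end of the path and C9-C3 at 1.48 Å at the path's end. The blind guess of 2.38 Å for C9-C7 at the transition state lay 0.07 Å too short.

Now we need a height. Here, numbers mean gas-phase free energy (1 atm, 298 K, low modes after Grimme), counted from the complex of both partners. The structures and energies rest on OrbMol v2, which is a neural network potential. The calculation arrives at a 4.1 kcal/mol barrier. As for the height, the blind guess of 4.0 kcal/mol for the barrier was 0.1 kcal/mol too low. Where does the step end? We arrive at a reaction energy of -38.9 kcal/mol from one end of the path to the other. A single arrangement and conformer of the partners was followed, and a lower one may exist. The potential was fitted to ωB97M-V/def2-TZVPD.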